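The question is which bonds change in `O=[C:2]1[CH:4]=[C:6](C2OCCO2)[C@@H:7]1F>>O=[C:2]=[CH:4]/[C:6](C1OCCO1)=[CH:7]/F` and what sits at the reacting atoms. The step drawn here, read from left to right, is an electrocyclic ring opening of a cyclobutenone to a vinylketene. C7 bears a fluorine atom and a hydrogen, and it is a stereocentre in the reactant. Its neighbour C6 bears a dioxolane ring, attached through the carbon that lies between that ring's two oxygen atoms. C4 bears a hydrogen, and C2 is the carbonyl carbon. The four-membered ring of the reactant runs C2, C4, C6, C7, and the carbonyl oxygen stands outside it. C2-C7 breaks, and that ring opens to an unbranched four-carbon chain with C2 and C7 at its ends. C2-C4 rises to a double bond, which gives the ketene unit of oxygen, C2 and C4. C6-C7 rises to a double bond as well, and C4-C6 drops to a single bond. The stereocentre at C7 is gone in the product, where the fluorine on C7 and the dioxolane ring on C6 are drawn on the same side of C6-C7. Barriers are heights above the reactant at its lowest located minimum; all barriers rest on electronic energies from B3LYP-D3(BJ)/def2-SVP; no structure was relaxed in a solvent model: each such model acts on the gas-phase geometries as they are. For this step a barrier of 23.5 kcal/mol in the gas phase stands beside one of 24.4 kcal/mol in a conductor-like polarizable continuum model of acetonitrile: the change of medium shifts the barrier by +0.9 kcal/mol. Taking the 919 counted steps of the class together, the barrier shifts by a median of +1.4 kcal/mol, in eight of ten steps by +0.4 kcal/mol to +2.1 kcal/mol; this step is one of the counted; it lies within that span. As for a further step of this class, add 1.4 kcal/mol to its barrier in the gas phase to estimate the one in the conductor-like model of acetonitrile; that estimate has a margin of 1.0 kcal/mol, the span's greatest distance from the median; the margin is on the shift alone, not on how true the continuum model is; at 1.0 kcal/mol the margin is over half of the median's 1.4 kcal/mol: the rule says which way the barrier shifts rather than how far. Carried out on this step, the rule gives 23.5 kcal/mol plus 1.4 kcal/mol, that is 24.9 kcal/mol; the calculation in the conductor-like model of acetonitrile gives 24.4 kcal/mol, a distance of 0.5 kcal/mol, inside the margin; had nothing been added, 0.9 kcal/mol would lie between the two.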